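`C/[C:9](=[N:8]\O)[CH2:6][CH:3]=O`

Bonds that change as drawn: C3-N8 forms and C6-C3 breaks. That is the whole skeleton change, and I want it clear ahead of any energies.

The reactant is `C/[C:9](=[N:8]\O)[CH2:6][CH:3]=O`. The formyl carbon C3 hangs on the methylene carbon C6, which is bonded to C9. C9 carries a methyl group and is doubly bonded to N8, and N8 bears the hydroxyl group. The product is `C[C:9]([N:8](O)[CH:3]=O)=[CH2:6]`. Here the formyl group sits on N8, which keeps its hydroxyl group.

Two bonds adjust as drawn. C6-C9 rises to a double bond, so C6 ends as a terminal methylene end. C9-N8 drops to a single bond. Net picture: the formyl group walks from carbon to nitrogen across the C6, C9, N8 unit, and the double bond shifts the opposite way. At the saddle point the reacting atoms C3, C6, C9 and N8 form a ring of four atoms.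

Questions for myself. How high is the barrier for this formyl shift? What number comes out when other levels are put on the same optimised structures? Which sign does the reaction energy carry at each of them?

Conventions, stated once: the level is B3LYP-D3(BJ)/def2-SVP in the gas phase and the energies are given in electronic energy, unless something else is named; a barrier is counted from the minimum at the reactant end of the path.

Barriers to start with. Going through the levels by name, the barrier in electronic energy above the minimum at the reactant end of the path in the gas phase, always with the saddle point and the minima on both sides as optimised at B3LYP-D3(BJ)/def2-SVP, comes to 45.3 kcal/mol at B3LYP-D3(BJ)/def2-SVP, 45.3 kcal/mol at B3LYP/def2-SVP, 46.4 kcal/mol at M06-2X/def2-TZVP and 47.3 kcal/mol at ωB97M-V/def2-TZVP.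

Now the reaction energies, same order of levels. The geometry's own level yields a reaction energy in electronic energy between the minima at the two ends of the path at B3LYP-D3(BJ)/def2-SVP in the gas phase that comes to -2.3 kcal/mol. With the dispersion term left off there is a reaction energy in electronic energy between the minima at the two ends of the path at B3LYP/def2-SVP//B3LYP-D3(BJ)/def2-SVP in the gas phase that comes to -1.8 kcal/mol. Next in line comes a reaction energy in electronic energy between the minima at the two ends of the path at M06-2X/def2-TZVP//B3LYP-D3(BJ)/def2-SVP in the gas phase that comes to -1.1 kcal/mol. The fourth entry is a reaction energy in electronic energy between the minima at the two ends of the path at ωB97M-V/def2-TZVP//B3LYP-D3(BJ)/def2-SVP in the gas phase that comes to 0.7 kcal/mol.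

Then the shifts of the barrier against the geometry's own level. For the dispersion term, at B3LYP-D3(BJ)/def2-SVP, in electronic energy, the D3(BJ) dispersion term moves the barrier, counted from the minimum at the reactant end of the path, by 0.1 kcal/mol, which counts as about the same. For the next level in my list, going from B3LYP-D3(BJ)/def2-SVP to M06-2X/def2-TZVP//B3LYP-D3(BJ)/def2-SVP, in electronic energy in the gas phase, raises the barrier, counted from the minimum at the reactant end of the path, by 1.2 kcal/mol. For the remaining one, going from B3LYP-D3(BJ)/def2-SVP to ωB97M-V/def2-TZVP//B3LYP-D3(BJ)/def2-SVP, in electronic energy in the gas phase, raises the barrier, counted from the minimum at the reactant end of the path, by 2.0 kcal/mol.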